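`C[C:1](C)=[S+:6][O-:7].c1coc([C:2]#[CH:8])c1`

Look first at what is drawn. Two methyl groups sit on C1, which is doubly bonded to S6, and O7 sits on S6. On the other partner the furan ring sits on C2, and C8, at the far end of the triple bond, carries one hydrogen. Here is the whole step: `C[C:1](C)=[S+:6][O-:7].c1coc([C:2]#[CH:8])c1>>C[C:1]1(C)[S:6][O:7][CH:8]=[C:2]1c1ccco1`.

The step drawn here, read from left to right, is a 1,3-dipolar cycloaddition of a sulfine (a thiocarbonyl oxide) to an alkyne.

What has to change? C1-C2 forms and O7-C8 forms, C1-S6 drops to a single bond, and C2-C8 drops to a double bond. The product ring holds five atoms: C1, S6, O7, C8 and C2.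

How high should the climb be? The forecaster reasoned that the weak carbon-sulfur pi bond and the nucleophilic oxygen end would make the sulfine a reactive partner. The forecaster argued that the two methyl groups on C1 would make the approach to C2 harder. It thought that donation from the furan would leave C2 electron-rich and poorly paired with C1, but this premise is probably mistaken, since such donation mainly enriches the far carbon, C8.

And the energy of the whole step? The forecaster reasoned that an alkyne pi bond and a weak carbon-sulfur pi bond would be traded for two sigma bonds. The forecaster thought that the loss of the formal positive charge on sulfur would help too. It expected a downhill step, with the new ring and the weak sulfur-oxygen single bond working against it a little.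

Now you need the calculation. Energies are given in electronic energy at ωB97M-V/def2-TZVP//B3LYP-D3(BJ)/def2-SVP in the gas phase, unless something else is named, and a barrier is counted from the separated molecules. The climb to the saddle point comes to a 24.1 kcal/mol barrier in electronic energy above the separated molecules at ωB97M-V/def2-TZVP//B3LYP-D3(BJ)/def2-SVP in the gas phase. The blind forecast of 16.0 kcal/mol for the barrier in electronic energy above the separated molecules at ωB97M-V/def2-TZVP//B3LYP-D3(BJ)/def2-SVP in the gas phase came out 8.1 kcal/mol too low.

What other numbers belong to this same saddle point? You walk from one kind of energy to the next. Put in the zero-point energy and you have a 25.0 kcal/mol barrier in electronic energy with zero-point energy above the separated molecules at ωB97M-V/def2-TZVP//B3LYP-D3(BJ)/def2-SVP in the gas phase.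

The enthalpy of activation is the heat content of the saddle point minus that of the separated molecules, with vibrational and thermal energy included. Here you find a 24.4 kcal/mol barrier in enthalpy above the separated molecules at ωB97M-V/def2-TZVP//B3LYP-D3(BJ)/def2-SVP in the gas phase.

Now go on to free energy. Going from electronic energy to free energy (harmonic, 1 atm) at B3LYP-D3(BJ)/def2-SVP in the gas phase raises the barrier, counted from the separated molecules, by 13.7 kcal/mol. The saddle point then stands at a 37.8 kcal/mol barrier in free energy (harmonic, 1 atm) above the separated molecules at ωB97M-V/def2-TZVP//B3LYP-D3(BJ)/def2-SVP in the gas phase. Treating the low modes after Grimme gives a 38.6 kcal/mol barrier in free energy (low modes after Grimme, 1 atm) above the separated molecules at ωB97M-V/def2-TZVP//B3LYP-D3(BJ)/def2-SVP in the gas phase.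

The standard state comes next, with a 35.9 kcal/mol barrier in free energy (harmonic, 1 M) above the separated molecules at ωB97M-V/def2-TZVP//B3LYP-D3(BJ)/def2-SVP in the gas phase. Its partner with the Grimme treatment is a 36.7 kcal/mol barrier in free energy (low modes after Grimme, 1 M) above the separated molecules at ωB97M-V/def2-TZVP//B3LYP-D3(BJ)/def2-SVP in the gas phase.

Where does the step lead? The step shows a -51.4 kcal/mol reaction energy in electronic energy between the minima at the two ends of the path at B3LYP-D3(BJ)/def2-SVP in the gas phase. The calculation gives a -42.4 kcal/mol reaction energy in electronic energy between the minima at the two ends of the path at ωB97M-V/def2-TZVP//B3LYP-D3(BJ)/def2-SVP in the gas phase. The step ends on a -48.8 kcal/mol reaction energy in electronic energy between the separate, relaxed molecules of the two sides at ωB97M-V/def2-TZVP//B3LYP-D3(BJ)/def2-SVP in the gas phase. The blind forecast of -40.0 kcal/mol for the reaction energy in electronic energy between the separate, relaxed molecules of the two sides at ωB97M-V/def2-TZVP//B3LYP-D3(BJ)/def2-SVP in the gas phase came out 8.8 kcal/mol too high.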